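Question: which bonds does the step `CC(=O)[CH:8]=[N+:2]=[N-:7].CO/[CH:6]=[CH:3]/C>>CO[C@H:6]1[C@H:8](C(C)=O)[N:2]=[N:7][C@@H:3]1C` make and break, and what margin does its calculation leave for a further step of its class?

Answer: C8-C6 and N7-C3 have to be made, C8-N2 drops to a single bond, and C6-C3 drops to a single bond. As drawn, from left to right, this step is a 1,3-dipolar cycloaddition of a diazo compound to an alkene. The diazo compound `CC(=O)[CH:8]=[N+:2]=[N-:7]` carries an acetyl group and one hydrogen on C8; N2 holds the formal positive charge and the terminal N7 the formal negative charge. The alkene `C/[CH:3]=[CH:6]/OC` carries a methoxy group and one hydrogen on C6 and a methyl group and one hydrogen on C3, with the methoxy and methyl groups trans across C6-C3. The new bond C8-C6 joins the acetyl-bearing carbon to the methoxy-bearing carbon, and the new bond N7-C3 joins the terminal nitrogen to the methyl-bearing carbon. The product `CO[C@@H:6]1[C@@H:3](C)[N:7]=[N:2][C@H:8]1C(C)=O` is a ring of five atoms, running C8, N2, N7, C3, C6, with its one ring double bond between N2 and N7 and no formal charges. C8, C6 and C3 are each drawn as a stereocentre.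

The geometries come from B3LYP-D3(BJ)/def2-SVP and stay the same at both levels; all energies are electronic energies in the gas phase; a reaction energy is the difference between the separate, relaxed molecules of the two sides. This step's reaction energy is -16.0 kcal/mol at B3LYP/def2-SVP and -23.3 kcal/mol at B3LYP-D3(BJ)/def2-SVP: the reaction energy shifts by -7.3 kcal/mol. Among the 719 steps counted for this class, the same change of level shifts the reaction energy by -7.8 kcal/mol in the median, by -9.7 kcal/mol to -6.3 kcal/mol in eight of ten; this step, one of those counted, lies inside that span. As to a further step of the class, take 7.8 kcal/mol off the value at B3LYP/def2-SVP, and the result estimates its reaction energy at B3LYP-D3(BJ)/def2-SVP, usually to within 1.9 kcal/mol, that span's farthest reach from its median; that margin is on the change of level alone. On this step: -16.0 kcal/mol less 7.8 kcal/mol gives -23.8 kcal/mol, against -23.3 kcal/mol at B3LYP-D3(BJ)/def2-SVP, 0.5 kcal/mol away, inside the margin.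

How often such an estimate holds was counted on some computed cases of the class; for further cases it may hold less often.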